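Which groups sit on the reacting atoms in `C1C[N+:9]([O-:4])=[CH:7]C1.C[C:8](C(F)(F)F)=[CH2:6]>>C[C@:8]1(C(F)(F)F)[C@@H:7]2CCC[N:9]2[O:4][CH2:6]1`? C7 carries one hydrogen and a double bond to N9, and N9 carries O4. C7 and N9 both belong to a five-membered ring. On the other partner, C8 bears a methyl group and a trifluoromethyl group, while C6 is a methylene end. What do these atoms do?

The step drawn here, read from left to right, is a 1,3-dipolar cycloaddition of a nitrone to an alkene.

Two bonds form, C7-C8 and O4-C6, and a new five-membered ring closes. C7-N9 drops to a single bond, and C8-C6 drops to a single bond.

How high should the climb be? The forecaster reasoned that C8 would become a quaternary carbon in the transition state and that its two groups would sit close to the ring carbons of the nitrone. It expected the barrier to carry that cost. And the energy of the whole step? The forecaster judged that the two new sigma bonds should release plenty of energy, and it reasoned that the fused bicyclic product and the quaternary carbon would spend part of that gain.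

Now you need a convention: unless something else is named, an energy here is an electronic energy at ωB97M-V/def2-TZVP on geometries from B3LYP-D3(BJ)/def2-SVP in the gas phase and a barrier is counted from the separated molecules. For the climb, the calculation gives an 11.2 kcal/mol barrier in electronic energy above the separated molecules at ωB97M-V/def2-TZVP//B3LYP-D3(BJ)/def2-SVP in the gas phase. The blind forecast of 19.0 kcal/mol for the barrier in electronic energy above the separated molecules at ωB97M-V/def2-TZVP//B3LYP-D3(BJ)/def2-SVP in the gas phase came out 7.8 kcal/mol too high.

What happens at this same saddle point when you change the kind of energy? With zero-point energy, you get a 12.7 kcal/mol barrier in electronic energy with zero-point energy above the separated molecules at ωB97M-V/def2-TZVP//B3LYP-D3(BJ)/def2-SVP in the gas phase. Enthalpy brings a 12.1 kcal/mol barrier in enthalpy above the separated molecules at ωB97M-V/def2-TZVP//B3LYP-D3(BJ)/def2-SVP in the gas phase. Harmonic free energy brings a 26.2 kcal/mol barrier in free energy (harmonic, 1 atm) above the separated molecules at ωB97M-V/def2-TZVP//B3LYP-D3(BJ)/def2-SVP in the gas phase. Treat the low modes after Grimme and you reach a 26.6 kcal/mol barrier in free energy (low modes after Grimme, 1 atm) above the separated molecules at ωB97M-V/def2-TZVP//B3LYP-D3(BJ)/def2-SVP in the gas phase.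

The standard state of a free energy for dissolved molecules is the reference concentration at which each species is counted, and the choice enters the free energy of every molecule present. Switch the standard state and the harmonic treatment gives a 24.3 kcal/mol barrier in free energy (harmonic, 1 M) above the separated molecules at ωB97M-V/def2-TZVP//B3LYP-D3(BJ)/def2-SVP in the gas phase, while the low-mode treatment gives a 24.7 kcal/mol barrier in free energy (low modes after Grimme, 1 M) above the separated molecules at ωB97M-V/def2-TZVP//B3LYP-D3(BJ)/def2-SVP in the gas phase.

From where do you count? Take the minimum at the reactant end of the path, and you find a 17.1 kcal/mol barrier in electronic energy above the complex of the two partners at ωB97M-V/def2-TZVP//B3LYP-D3(BJ)/def2-SVP in the gas phase. Keeping that zero, the free energy with low modes after Grimme appears as a 19.5 kcal/mol barrier in free energy (low modes after Grimme, 1 M) above the complex of the two partners at ωB97M-V/def2-TZVP//B3LYP-D3(BJ)/def2-SVP in the gas phase. Counted from the complex of the two partners the barrier in electronic energy at B3LYP-D3(BJ)/def2-SVP in the gas phase is 8.4 kcal/mol higher than counted from the separated molecules. One caution: in a basis of this size each partner borrows the other's basis functions once the two are close, which lowers the complex and the transition state by a few kcal/mol against the separated molecules (basis-set superposition).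

Where does the step lead? The path shows a -24.8 kcal/mol reaction energy in electronic energy between the minima at the two ends of the path at ωB97M-V/def2-TZVP//B3LYP-D3(BJ)/def2-SVP in the gas phase. Beside it stands a -17.7 kcal/mol reaction energy in electronic energy between the minima at the two ends of the path at B3LYP-D3(BJ)/def2-SVP in the gas phase. The separated sides show a -31.2 kcal/mol reaction energy in electronic energy between the separate, relaxed molecules of the two sides at ωB97M-V/def2-TZVP//B3LYP-D3(BJ)/def2-SVP in the gas phase. As for the reaction energy, the blind forecast of -27.0 kcal/mol for the reaction energy in electronic energy between the separate, relaxed molecules of the two sides at ωB97M-V/def2-TZVP//B3LYP-D3(BJ)/def2-SVP in the gas phase came out 4.2 kcal/mol too high.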